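`c1coc(/[CH:7]=[CH:8]/[CH:1]=[CH:6]/COC[CH:9]=[CH2:5])n1`

How does the reactant below reach its product, and how high is the barrier on the way?

An oxazole ring sits on C7, one end of the chain C7, C8, C1, C6, which has its double bonds at C8-C7 and C6-C1. C6 carries a methylene group, and through an ether oxygen and another methylene group it is linked to C9. C9 is double-bonded to the methylene end C5. The step as drawn is `c1coc(/[CH:7]=[CH:8]/[CH:1]=[CH:6]/COC[CH:9]=[CH2:5])n1>>c1coc([C@@H:7]2[CH2:5][C@H:9]3COC[C@@H:6]3[CH:1]=[CH:8]2)n1`. As drawn, from left to right, this step is an intramolecular Diels-Alder reaction.

Two bonds form, C6-C9 and C7-C5. C1-C8 rises to a double bond, and C8-C7, C6-C1 and C9-C5 each drop to a single bond. The product as drawn has a six-membered all-carbon ring fused to a five-membered ring that holds the ether oxygen.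

From the structures one would expect both new bonds to form through one cyclic transition state, so the path should have a single stage. The forecaster judged the substituents weakly polarizing. The forecaster reasoned that the three-atom link keeps C6 and C9 close, so C6-C9 should change before C7-C5. The forecaster reasoned that an alkene with no activating group should need a typical thermal barrier that the tether and the oxazole ring would lower somewhat. The transition state was expected to be central.

The setting, unless another is named: electronic energy, B3LYP-D3(BJ)/def2-SVP, the gas phase, with a barrier measured from the minimum at the reactant end of the path. The bond orders are of Wiberg's kind, in the IAO basis and the charges are IAO charges.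

The atoms to watch are C6, C9, C7 and C5. 1% of the way along the stretch of the path in which the bonds change, the electronic energy at B3LYP-D3(BJ)/def2-SVP in the gas phase lies 8.4 kcal/mol above the minimum at the reactant end of the path; C6-C9 measures 2.61 Å (bond order 0.06), C7-C5 measures 2.80 Å (0.05).

Where does the transition state lie? The transition state is reached at 47% of the stretch of the path in which the bonds change. The blind forecast that the transition state would be central does not hold: early or late is judged here by the bond orders: on average the two forming bonds have come 37% of their way at the transition state (early under 40%, late over 60%), which makes it early; the place on the way, in per cent of the stretch, is a second measure.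

How high is that saddle point? The calculation arrives at a 20.9 kcal/mol barrier at ωB97M-V/def2-TZVP//B3LYP-D3(BJ)/def2-SVP in the gas phase, in electronic energy, above the minimum at the reactant end of the path. The path itself gives a 17.0 kcal/mol barrier at B3LYP-D3(BJ)/def2-SVP in the gas phase, in electronic energy, above the minimum at the reactant end of the path. The blind forecast of 25.0 kcal/mol for the barrier in electronic energy above the minimum at the reactant end of the path at B3LYP-D3(BJ)/def2-SVP in the gas phase lies 8.0 kcal/mol over the calculated value.

Do the two forming bonds change together or one after the other? C6-C9 is half changed at 53% of the stretch of the path in which the bonds change, and C7-C5 is half changed at 57% of that stretch. The blind forecast that C6-C9 would change before C7-C5 along the path stays open: the calculation does not settle it. The forecast that the path would run in one stage holds: along the path the bonds change in one stage.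

The next point to read again concerns C6-C9 and C7-C5. 75% of the way along the stretch of the path in which the bonds change, the electronic energy at B3LYP-D3(BJ)/def2-SVP in the gas phase lies 2.3 kcal/mol above the minimum at the reactant end of the path; C6-C9 measures 1.77 Å (bond order 0.80), C7-C5 measures 2.06 Å (0.72).

The point at 75% of that stretch is not the path's end: its energy stands 33.7 kcal/mol above the minimum at the product end of the path. The step as a whole has a -31.4 kcal/mol reaction energy at B3LYP-D3(BJ)/def2-SVP in the gas phase, in electronic energy, between the minima at the two ends of the path.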